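I read the groups off the drawing first: `C[C:8]1=[N+:1]([O-:5])CCC1.C/[CH:7]=[CH:4]/[N+](=O)[O-]>>C[C@@:8]12CCC[N:1]1[O:5][C@@H:7](C)[C@@H:4]2[N+](=O)[O-]`. Partner A is `C[C:8]1=[N+:1]([O-:5])CCC1`, which bears N1, O5 and C8, and partner B is `C/[CH:7]=[CH:4]/[N+](=O)[O-]`, which bears C4 and C7. Partner A holds a five-membered ring. On that ring, C8 carries a methyl group and a double bond to N1. N1 bears a formal plus charge, and O5, attached to it, bears a formal minus charge. On partner B, C4 carries the nitro group and C7 carries a methyl group.

The step drawn here, read from left to right, is a 1,3-dipolar cycloaddition of a nitrone to an alkene.

Now I fix the bookkeeping. C8 pairs with C4, and O5 pairs with C7. Two bonds form, C8-C4 and O5-C7. C8-N1 drops to a single bond, and C4-C7 drops to a single bond as well. Neither of them breaks. That leaves me four questions. Is there an intermediate on the way? Which of the two new bonds has come further at the saddle point? Which partner gives electrons? How high is the climb?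

I take the intermediate question now. The path runs in one stage. The transition state is endo, with the nitro group as the reference. Next I look at its geometry. The optimised structure has lengths of 2.37 Å for C8-C4 and 1.74 Å for O5-C7 at the transition state. The finished ring has C8-C4 at 1.58 Å at the product end of the path and O5-C7 at 1.44 Å.

How far has each bond come? Charges are IAO charges and bond orders are Wiberg bond orders in the IAO basis, at B3LYP-D3(BJ)/def2-SVP. The new bonds show a C8-C4 bond order of 0.26 at the transition state and an O5-C7 bond order of 0.59. The two old double bonds stand at a C8-N1 bond order of 1.39 and a C4-C7 bond order of 1.26. I put the new bonds on a scale: C8-C4 stands at 28% of its change in bond order, and O5-C7 stands at 62% of its change in bond order. Along the path O5-C7 changes before C8-C4. On average the two forming bonds stand at 45% of their change in bond order at the transition state, and this is a central transition state.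

Now the flow of electrons. Partner A has given up 0.22 e of charge at the transition state, and partner B has taken up 0.22 e of charge at the transition state. I check the frontier orbitals next: the gap from the HOMO of partner B to the LUMO of partner A at B3LYP-D3(BJ)/def2-SVP, 7.7 eV, is larger than the gap from the HOMO of partner A to the LUMO of partner B at B3LYP-D3(BJ)/def2-SVP, 3.1 eV.

Energies come last. Energies are given in electronic energy at ωB97M-V/def2-TZVP//B3LYP-D3(BJ)/def2-SVP in the gas phase and a barrier is counted from the complex of the two partners, unless something else is named. What does it cost to bend each partner into shape? The electronic distortion energy of partner B at B3LYP-D3(BJ)/def2-SVP in the gas phase, 18.4 kcal/mol, is larger than that of partner A, 16.1 kcal/mol. Against that cost stands an electronic interaction energy of -37.6 kcal/mol between the two distorted partners at the transition state at B3LYP-D3(BJ)/def2-SVP in the gas phase.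

How high is the climb, then? The calculation gives a barrier of 12.7 kcal/mol above the complex of the two partners, in electronic energy at ωB97M-V/def2-TZVP//B3LYP-D3(BJ)/def2-SVP in the gas phase. Where does the step end? I finish the path with a reaction energy that comes to -18.5 kcal/mol between the minima at the two ends of the path, in electronic energy at ωB97M-V/def2-TZVP//B3LYP-D3(BJ)/def2-SVP in the gas phase.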